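`FC(F)(F)/[CH:6]=[CH:9]/[CH:2]=[CH2:7].NC(=O)[CH:5]=[CH2:1]`

Both dienes carry one group on C6, a terminal carbon of the four-carbon chain: the trifluoromethyl group in `[CH2:7]=[CH:2]/[CH:9]=[CH:6]/C(F)(F)F` and the methoxy group in `[CH2:7]=[CH:2]/[CH:9]=[CH:6]/OC`. Nothing else differs, and the partner in both reactions is `[CH2:1]=[CH:5]C(N)=O`, whose amide group sits on C5. C6 is itself a reacting atom. It gains a bond to C1, the methylene end of the partner, while the other diene terminus, C7, gains a bond to C5. C7-C5 and C6-C1 are the two new bonds, and they close a six-membered ring, drawn as `NC(=O)[C@H:5]1[CH2:7][CH:2]=[CH:9][C@H:6](C(F)(F)F)[CH2:1]1` and `CO[C@@H:6]1[CH:9]=[CH:2][CH2:7][C@@H:5](C(N)=O)[CH2:1]1`. Inside that ring C2-C9 rises to a double bond, whereas C7-C2, C9-C6 and C5-C1 each drop to a single bond.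

From these structures the forecaster reasoned that the amide carbonyl would leave the alkene short of electrons. It reasoned that the diene would have to donate electron density to that alkene. The methoxy group was expected to push density into the diene through an oxygen lone pair and raise its highest occupied orbital. The trifluoromethyl group was expected to lower that orbital and widen the orbital gap to the alkene, a mismatch that should raise the barrier. The forecaster concluded that the methoxy member would have the lower barrier, and it guessed a definite size for the gap between the two.

The level is ωB97M-V/def2-TZVP//B3LYP-D3(BJ)/def2-SVP in the gas phase and the energies are given in electronic energy, unless something else is named; a barrier is counted from the separated molecules. The blind forecast that the methoxy member would have the lower barrier does not hold: the barrier in electronic energy above the separated molecules at ωB97M-V/def2-TZVP//B3LYP-D3(BJ)/def2-SVP in the gas phase for the methoxy member, 18.3 kcal/mol, is higher than that for the trifluoromethyl member, 16.8 kcal/mol. On the size of the gap, the blind forecast of 4.0 kcal/mol for the gap by which the methoxy member would lie below the other, both barriers taken in electronic energy above the separated molecules at ωB97M-V/def2-TZVP//B3LYP-D3(BJ)/def2-SVP in the gas phase, came out 5.5 kcal/mol too large. Between the two members, the barrier in electronic energy above the separated molecules at ωB97M-V/def2-TZVP//B3LYP-D3(BJ)/def2-SVP in the gas phase of the methoxy member lies 1.5 kcal/mol above that of the trifluoromethyl member.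

What, then, differs at the two transition states? The varied group stands on C6, and the bond to ask about is C6-C1, beginning at its two atoms. The bond orders are of Wiberg's kind, in the IAO basis and the charges are IAO charges, at B3LYP-D3(BJ)/def2-SVP. At the carbon bearing the group, the charge on C6 at the transition state of the methoxy member, 0.10 e, is more positive than that at the transition state of the trifluoromethyl member, -0.17 e. At the other atom of that new bond, the charge on C1 at the transition state of the trifluoromethyl member, -0.24 e, is more positive than that at the transition state of the methoxy member, -0.27 e. The remaining new bond is C7-C5. At its diene end, the charge on C7 at the transition state of the methoxy member, -0.27 e, is more negative than that at the transition state of the trifluoromethyl member, -0.24 e. What of the amide-bearing atom C5 and the progress of the forming bonds? The two members are about the same in the mean share of their change in bond order that the two forming bonds have made and the charge on C5, all at the transition state. How evenly do the two new bonds grow? The trifluoromethyl member has a synchronicity of 0.86 at the transition state of the trifluoromethyl member, and the methoxy member has a synchronicity of 0.91 at the transition state of the methoxy member. Where on the path do the saddle points lie? The transition state is early in both members. And where does the step end? The reaction energy in electronic energy between the separate, relaxed molecules of the two sides at ωB97M-V/def2-TZVP//B3LYP-D3(BJ)/def2-SVP in the gas phase for the trifluoromethyl member, -49.1 kcal/mol, is lower than that for the methoxy member, -43.0 kcal/mol. For the method behind the geometries, the barrier in electronic energy above the separated molecules at B3LYP-D3(BJ)/def2-SVP in the gas phase for the trifluoromethyl member, 9.9 kcal/mol, is lower than that for the methoxy member, 12.3 kcal/mol.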